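`C[C:4]#[N+:6][S-:1].C[C:7]1=[CH:2]CCCC1=O`

A methyl group sits on C4 in `C[C:4]#[N+:6][S-:1]` and another on C7 in `C[C:7]1=[CH:2]CCCC1=O`, where C7 also carries the ring carbonyl carbon, and the two molecules give `C[C:4]1=[N:6][S:1][C@:7]2(C)C(=O)CCC[C@H:2]12`. The step drawn here, read from left to right, is a 1,3-dipolar cycloaddition of a nitrile sulfide to an alkene. The nitrile sulfide is an open chain: C4 is triple-bonded to N6, which bears the formal positive charge, and N6 is bonded to S1, which bears the formal negative charge. The alkene partner is a six-membered ring ketone with a C2-C7 double bond, and C2 bears one hydrogen and a ring methylene group. Two bonds are new on the product side, C4-C2 and S1-C7, and no bond between any two atoms is gone. C2-C7 drops to a single bond, and the C4-N6 triple bond is drawn as a double bond. The new five-membered ring consists of C4, N6, S1, C7 and C2, and it shares C2-C7 with the six-membered ring. In the product, C7 carries methyl, S1, C2 and the carbonyl carbon, while C2 carries hydrogen, C4, C7 and the ring methylene group. The product bears no formal charges and is drawn with a defined configuration at C7 and at C2.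

All energies are electronic energies in the gas phase; the geometries come from B3LYP-D3(BJ)/def2-SVP and stay the same at both levels; reaction energies are differences between the separate, relaxed molecules of the two sides. At B3LYP-D3(BJ)/def2-SVP this step's reaction energy is -38.2 kcal/mol; at B3LYP-D3(BJ)/def2-TZVP it is -34.5 kcal/mol; that is a shift of +3.7 kcal/mol. Over 792 counted steps of this class, shifts run from +2.7 kcal/mol to +4.7 kcal/mol in eight cases of ten, with a median of +3.6 kcal/mol; this step, one of those counted, lies inside that span. As to a further step of the class, its reaction energy at B3LYP-D3(BJ)/def2-SVP plus 3.6 kcal/mol stands for the one at B3LYP-D3(BJ)/def2-TZVP; 1.1 kcal/mol is the margin, as far as that span reaches from the median; such a margin covers the move from one level to the other and says nothing of the error left at the second. Applied to this step, the rule turns -38.2 kcal/mol into -34.6 kcal/mol (plus 3.6 kcal/mol); at B3LYP-D3(BJ)/def2-TZVP the calculation gives -34.5 kcal/mol; the difference, 0.1 kcal/mol, is inside the margin. B3LYP-D3(BJ)/def2-TZVP puts this step's reaction energy too high: on the same geometries ωB97M-V/def2-TZVP gives -45.6 kcal/mol.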